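I start with the drawing: `CCC(=O)[N-:4][N+:9](C)=[CH2:8].OC[C:3]#[CH:6]>>CCC(=O)[N:4]1[N:9](C)[CH2:8][CH:6]=[C:3]1CO`. On the left, N4 carries the formal minus charge and the propanoyl group. N9 carries the formal plus charge and a methyl group, and its double bond runs to C8, a bare methylene end. In the alkyne, C3 carries the hydroxymethyl group and C6 carries one hydrogen. Partner A is `[CH2:8]=[N+:9](C)[N-:4]C(=O)CC`, which bears N4, C8 and N9, and partner B is `[CH:6]#[C:3]CO`, which bears C3 and C6. The step drawn here, read from left to right, is a 1,3-dipolar cycloaddition of an azomethine imine to an alkyne.

Now the bonds. I count two new ones: C8-C6 forms and N4-C3 forms. So C6 goes to C8, and C3 goes to N4. C8-N9 drops to a single bond. C6-C3 drops to a double bond. The product holds a five-membered ring. That settles the connectivity. The timing and the cost stay open, and I take the geometry now, then the energy.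

How far apart are the reacting atoms at the saddle point? The bond orders are of Wiberg's kind, in the IAO basis and the charges are IAO charges, at B3LYP-D3(BJ)/def2-SVP. The optimised structure has 2.31 Å for C8-C6 and 2.43 Å for N4-C3 at the transition state. Against that, I set C8-C6 measuring 1.51 Å at the product end of the path and N4-C3 measuring 1.43 Å.

Which new bond has come further? I look at the bond orders and find a bond order of 0.26 for C8-C6 at the transition state and a bond order of 0.17 for N4-C3. The two drawn multiple bonds stand at a bond order of 1.46 for C8-N9 and a bond order of 2.60 for C6-C3. C8-C6 has made 25% of its change in bond order, and N4-C3 has made 16% of its change in bond order. Along the path N4-C3 lags behind C8-C6.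

Where does the saddle point lie between the two ends? The two forming bonds have made 20% of their change in bond order on average at the transition state, and the transition state is early. How many stages does the path take? The path has a single stage.

How high is the climb? Energies are given in electronic energy at B3LYP-D3(BJ)/def2-TZVP//B3LYP-D3(BJ)/def2-SVP in the gas phase and a barrier is counted from the complex of the two partners, unless something else is named. The calculation gives a barrier of 5.9 kcal/mol at B3LYP-D3(BJ)/def2-TZVP//B3LYP-D3(BJ)/def2-SVP in the gas phase, in electronic energy, above the complex of the two partners.

What does it cost to bend each partner into shape? The electronic distortion energy of partner A at B3LYP-D3(BJ)/def2-SVP in the gas phase, 22.7 kcal/mol, is larger than that of partner B, 7.6 kcal/mol. I write out the whole balance next: the 22.7 kcal/mol of electronic energy to distort partner A, the 7.6 kcal/mol of electronic energy to distort partner B and the electronic interaction energy of -27.3 kcal/mol between them add up to the barrier of 3.0 kcal/mol in electronic energy above the separated molecules at B3LYP-D3(BJ)/def2-SVP in the gas phase.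

Which orbital pair lies closer in energy? The gap from the HOMO of partner B to the LUMO of partner A at B3LYP-D3(BJ)/def2-SVP, 5.6 eV, is smaller than the gap from the HOMO of partner A to the LUMO of partner B at B3LYP-D3(BJ)/def2-SVP, 6.5 eV.

Where does the step end? It closes with a -63.6 kcal/mol reaction energy at B3LYP-D3(BJ)/def2-TZVP//B3LYP-D3(BJ)/def2-SVP in the gas phase, in electronic energy, between the minima at the two ends of the path.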